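Which groups sit on or next to the reacting atoms of `N#C[C:4]#[N+:2][CH-:3][C:9]1=[C:10]([CH3:1])CCCC1>>N#C/[CH:4]=[N:2]/[CH:3]=[C:9]1/CCCC[C:10]1=[CH2:1]`? C4 carries a cyano group and stands in a triple bond to N2, which bears the formal positive charge. N2 is joined to C3, a carbon with one hydrogen and the formal negative charge. C3 stands on C9, a carbon of a six-membered ring, and C9 is double-bonded to its ring neighbour C10. C10 carries the methyl group of C1, and H1 is one of that group's three hydrogens. The other four ring atoms are methylene carbons.

As drawn, from left to right, this step is a [1,6] shift of hydrogen from a methyl group, cis to the dipole on the far carbon of the vinyl group, to the nitrile carbon of a C-vinyl nitrile ylide, giving a 2-azatriene.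

Which bonds change between these atoms? H1-C1 breaks and H1-C4 forms. C1-C10 rises to a double bond, C10-C9 drops to a single bond, and C9-C3 rises to a double bond.

What is new in the product, `[CH2:1]=[C:10]1CCCC/[C:9]1=[CH:3]/[N:2]=[CH:4]/C#N`? C4 bears the former H1 beside the cyano group, and its triple bond to nitrogen has become a double bond. C1 is a methylene end. Neither N2 nor C3 carries a formal charge.

B3LYP-D3(BJ)/def2-SVP, gas phase, for energies, geometries and harmonic frequencies alike; in this class one molecule passes through the saddle point, and both barriers count from the reactant at its lowest located minimum. No vibration is ever at rest; what all of them keep at absolute zero is the zero-point energy, and its change enters the barrier. The electronic barrier of this step, 15.6 kcal/mol, becomes 13.2 kcal/mol with zero-point energy: the correction amounts to -2.4 kcal/mol. Over 166 counted steps of the class: a median correction of -2.2 kcal/mol, -2.5 kcal/mol to -2.0 kcal/mol for four in five; this step's correction lies inside that range. With only the electronic barrier of a further step in hand: take off 2.2 kcal/mol, keep 0.3 kcal/mol as margin; at least four of five counted steps lay inside. The rule's answer for this step is 13.4 kcal/mol, the calculated barrier 13.2 kcal/mol; they part by 0.2 kcal/mol: inside the margin.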